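`FC(F)(F)c1ccc(/[CH:7]=[S+:1]/[O-:8])cc1.FC(F)(F)[C:3]#[CH:6]`

In a review of this step, the place to start is the ring of reacting atoms at the saddle point: five atoms, C7, S1, O8, C3 and C6, in which every change of bonding takes place. The reaction as drawn is `FC(F)(F)c1ccc(/[CH:7]=[S+:1]/[O-:8])cc1.FC(F)(F)[C:3]#[CH:6]>>FC(F)(F)c1ccc([C@@H:7]2[S:1][O:8][C:3](C(F)(F)F)=[CH:6]2)cc1`. The step drawn here, read from left to right, is a 1,3-dipolar cycloaddition of a sulfine (a thiocarbonyl oxide) to an alkyne.

The left side holds two molecules. In the sulfine `[O-:8]/[S+:1]=[CH:7]/c1ccc(C(F)(F)F)cc1`, C7 carries a hydrogen and a benzene ring with a trifluoromethyl group, and is doubly bonded to S1, which bears a formal positive charge; O8, on S1, bears a formal negative charge. In the alkyne `[CH:6]#[C:3]C(F)(F)F`, C3 carries a trifluoromethyl group and C6 a hydrogen. Reading across to the product `FC(F)(F)[C:3]1=[CH:6][C@H:7](c2ccc(C(F)(F)F)cc2)[S:1][O:8]1`, two bonds form: C7-C6 and O8-C3. C7-S1 drops to a single bond, and the triple bond C6-C3 drops to a double bond. The oxygen thus ends on the alkyne carbon that bears the trifluoromethyl group.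

The saddle point and the minima on both sides were optimised with B3LYP-D3(BJ)/def2-SVP in the gas phase. Each other level discussed here is a single point on those geometries. Two questions are open. How high is the barrier at each level, and how far does each of the other levels stand from the geometry's own? The discussion is confined to this one saddle point and ranks none of the levels.

Unless something else is named, an energy here is an electronic energy at B3LYP-D3(BJ)/def2-SVP in the gas phase, and a barrier is counted from the separated molecules. For the geometry's own level, the calculation finds a barrier of 8.6 kcal/mol in electronic energy above the separated molecules at B3LYP-D3(BJ)/def2-SVP in the gas phase. Taking the other levels one functional after another, the first single point yields a barrier of 15.2 kcal/mol in electronic energy above the separated molecules at B3LYP/6-31G(d)//B3LYP-D3(BJ)/def2-SVP in the gas phase. Next comes a barrier of 12.5 kcal/mol in electronic energy above the separated molecules at M06-2X/6-311+G(d,p)//B3LYP-D3(BJ)/def2-SVP in the gas phase. The third single point gives a barrier of 17.4 kcal/mol in electronic energy above the separated molecules at ωB97M-V/def2-TZVP//B3LYP-D3(BJ)/def2-SVP in the gas phase.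

What separates the two ends of the step? The computed answer at the geometry's own level is a reaction energy of -65.9 kcal/mol in electronic energy between the separate, relaxed molecules of the two sides at B3LYP-D3(BJ)/def2-SVP in the gas phase. The single points, in the same sequence, yield a reaction energy of -57.6 kcal/mol in electronic energy between the separate, relaxed molecules of the two sides at B3LYP/6-31G(d)//B3LYP-D3(BJ)/def2-SVP in the gas phase. Next stands a reaction energy of -65.9 kcal/mol in electronic energy between the separate, relaxed molecules of the two sides at M06-2X/6-311+G(d,p)//B3LYP-D3(BJ)/def2-SVP in the gas phase. The third entry is a reaction energy of -56.5 kcal/mol in electronic energy between the separate, relaxed molecules of the two sides at ωB97M-V/def2-TZVP//B3LYP-D3(BJ)/def2-SVP in the gas phase.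

Now the barriers once again, this time as differences, level by level. Set against B3LYP-D3(BJ)/def2-SVP, B3LYP/6-31G(d)//B3LYP-D3(BJ)/def2-SVP raises the barrier, counted from the separated molecules, by 6.7 kcal/mol, both in electronic energy in the gas phase. Set against B3LYP-D3(BJ)/def2-SVP, M06-2X/6-311+G(d,p)//B3LYP-D3(BJ)/def2-SVP raises the barrier, counted from the separated molecules, by 3.9 kcal/mol, both in electronic energy in the gas phase. Finally, set against B3LYP-D3(BJ)/def2-SVP, ωB97M-V/def2-TZVP//B3LYP-D3(BJ)/def2-SVP raises the barrier, counted from the separated molecules, by 8.8 kcal/mol, both in electronic energy in the gas phase.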